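The sulfine `C/[C:3](=[S+:5]\[O-:1])C(=O)C(F)(F)F` and the alkyne `[CH:9]#[C:2]CC(F)F` are the common starting structures of two rival paths. In the sulfine, C3 carries a methyl group and a trifluoroacetyl group and is double-bonded to S5. S5 carries a positive formal charge and is bonded to O1, which carries a negative one. C3 and O1 are the two ends of this three-atom unit, with S5 at its centre. In the alkyne, C9 is the terminal carbon with its hydrogen, and C2 is the internal carbon bearing the difluoroethyl group. The two ends of the sulfine unit can meet the two alkyne carbons in two ways, and the fork lies entirely in which carbon goes to which end.

One path, the substituted carbon at oxygen path, is the reaction `C/[C:3](C(=O)C(F)(F)F)=[S+:5]\[O-:1].FC(F)C[C:2]#[CH:9]>>C[C@@:3]1(C(=O)C(F)(F)F)[S:5][O:1][C:2](CC(F)F)=[CH:9]1`. The substituted carbon at oxygen path: this sulfine has two forms, and this step starts from the one with the larger group on carbon across from the oxygen; its barrier and reaction energy count from that form alone. Two bonds form here, C3-C9 and O1-C2: the substituted alkyne carbon C2 ends up bonded to oxygen, and the terminal carbon C9 ends up bonded to C3. In the same step, C3-S5 drops to a single bond and C9-C2 drops to a double bond. The product `C[C@:3]1(C(=O)C(F)(F)F)[CH:9]=[C:2](CC(F)F)[O:1][S:5]1` has a ring of five atoms, running C3, S5, O1, C2, C9.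

The other path, the substituted carbon at carbon path, is the reaction `C/[C:3](C(=O)C(F)(F)F)=[S+:5]\[O-:1].FC(F)C[C:2]#[CH:9]>>C[C@@:3]1(C(=O)C(F)(F)F)[S:5][O:1][CH:9]=[C:2]1CC(F)F`. The substituted carbon at carbon path: this sulfine has two forms, and this step starts from the one with the larger group on carbon across from the oxygen; its barrier and reaction energy count from that form alone. The pairing is reversed: the two bonds that form are C3-C2 and O1-C9, with the substituted carbon C2 bonded to C3 and the terminal carbon C9 bonded to oxygen. Again C3-S5 drops to a single bond and C2-C9 drops to a double bond. The product `C[C@@:3]1(C(=O)C(F)(F)F)[S:5][O:1][CH:9]=[C:2]1CC(F)F` also has a ring of five atoms, now running C3, S5, O1, C9, C2.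

Three questions stand open. Which lengths do the new bonds have at each transition state? What barrier does each path have? Which of the two does the calculation favour?

Both transition states share one shape. In each, the reacting atoms form a ring of five atoms, and the arrangement is s-cis: the non-reacting carbonyl group on C3 has its oxygen on the same side of its bond to C3 as the double bond C3-S5.

Two measures serve for each new bond, its length and its progress in bond order; by bond order is meant the Wiberg bond order in the IAO basis, at B3LYP-D3(BJ)/def2-SVP. The optimised saddle point of the route that joins C2 to oxygen shows lengths of 2.16 Å for C3-C9 and 2.21 Å for O1-C2 at the transition state of the substituted carbon at oxygen path. In bond order, C3-C9 has made 37% of its change in bond order, and O1-C2 has made 26% of its change in bond order. The rival saddle point, with C2 joined to C3, shows lengths of 2.25 Å for C3-C2 and 2.05 Å for O1-C9 at the transition state of the substituted carbon at carbon path. In bond order, C3-C2 has made 33% of its change in bond order, and O1-C9 has made 33% of its change in bond order. Set side by side within that structure, C3-C2 and O1-C9 are about equally far along at the transition state of the substituted carbon at carbon path.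

The energies come next. For these, what follows is electronic energy at ωB97M-V/def2-TZVP on geometries from B3LYP-D3(BJ)/def2-SVP in the gas phase, with each barrier counted from the separated molecules, wherever nothing else is named. Set one against the other in the calculation, going from the substituted carbon at carbon path to the substituted carbon at oxygen path lowers the barrier in electronic energy above the separated molecules at ωB97M-V/def2-TZVP//B3LYP-D3(BJ)/def2-SVP in the gas phase by 2.7 kcal/mol, from 25.7 kcal/mol to 23.0 kcal/mol. The substituted carbon at oxygen path is favoured over the substituted carbon at carbon path, of the paths computed.

Where does each transition state lie along its path? The transition state is early in both paths.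

The two product rings have energies of their own. Between these two rings, the reaction energy in electronic energy between the separate, relaxed molecules of the two sides at ωB97M-V/def2-TZVP//B3LYP-D3(BJ)/def2-SVP in the gas phase on the substituted carbon at carbon path, -50.4 kcal/mol, is higher than that on the substituted carbon at oxygen path, -52.9 kcal/mol. Last comes a second pair of barriers for the two saddle points: the barrier in electronic energy above the separated molecules at B3LYP-D3(BJ)/def2-SVP in the gas phase on the substituted carbon at oxygen path, 11.8 kcal/mol, is lower than that on the substituted carbon at carbon path, 15.1 kcal/mol.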